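The forecaster had the drawing and nothing else: the structures, the bonds that change, the level, the medium and the question asked. It saw no energy, no length and no bond order from the calculation. The reaction it looked at is this one: `Fc1c(F)c(F)c([N:5]=[N+:3]=[N-:1])c(F)c1F.C[C:4](C(=O)C(F)(F)F)=[CH2:6]>>C[C@:4]1(C(=O)C(F)(F)F)[N:5](c2c(F)c(F)c(F)c(F)c2F)[N:3]=[N:1][CH2:6]1`.

The step drawn here, read from left to right, is a 1,3-dipolar cycloaddition of an azide to an alkene.

Partner A is `[N-:1]=[N+:3]=[N:5]c1c(F)c(F)c(F)c(F)c1F`, which bears N1, N3 and N5, and partner B is `[CH2:6]=[C:4](C)C(=O)C(F)(F)F`, which bears C4 and C6. N5 carries the pentafluorophenyl ring, and N1 is the free end of the azide. C4 carries a methyl group and the trifluoroacetyl group, while C6 is the methylene end of the alkene. Two bonds form, N5-C4 and N1-C6, so a five-membered ring closes.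

The forecaster reasoned that the trifluoroacetyl group would leave C6 the electron-poor end of the alkene. It expected the terminal nitrogen N1 to reach for C6 first. It reasoned, mistakenly, that the pentafluorophenyl ring would make N5 the weaker nucleophile, whereas in an azide the substituted nitrogen is the nucleophilic end. The fully substituted C4 should also be harder to approach. N5-C4 should therefore trail N1-C6 at the saddle point, with the N1-C6 distance clearly the shorter of the two.

The forecaster pictured both forming bonds as still distant from their final single-bond lengths, and it judged the transition state to be central. For the height of the barrier, the forecaster argued that the pentafluorophenyl ring would weaken the azide as a donor toward this alkene. It thought the substituents on C4 would add further cost. Against that, the forecaster reasoned that the trifluoroacetyl group would lower the acceptor orbital of the alkene. The forecaster guessed one figure for the barrier and one length for each forming bond.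

Now the saddle point itself. The optimised structure has N5-C4 at 2.25 Å at the transition state. The forecast of 2.38 Å for N5-C4 proved 0.13 Å too long, which counts as a hit. Across the ring the calculation has N1-C6 at 1.94 Å. The forecast of 2.08 Å for N1-C6 proved 0.14 Å too long, which counts as a hit. The finished ring has N5-C4 at 1.49 Å at the product end of the path and N1-C6 at 1.47 Å.

How far have the bonds come at the saddle point? The charges are IAO charges and the bond orders are of Wiberg's kind, in the IAO basis, at B3LYP-D3(BJ)/def2-SVP. The computed structure carries N5-C4 with a bond order of 0.25 at the transition state and N1-C6 with a bond order of 0.49. Within the two partners it also carries N5-N3 with a bond order of 1.38, C4-C6 with a bond order of 1.40 and N1-N3 with a bond order of 2.05. N5-C4 has covered 27% of the way to its product bond order, while N1-C6 has covered 49% of the way to its product bond order. The two forming bonds have made 38% of their change in bond order on average. The blind forecast that the transition state would be central does not hold: the transition state is early.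

Then the energies. Energies are given in electronic energy at ωB97M-V/def2-TZVP//B3LYP-D3(BJ)/def2-SVP in the gas phase and a barrier is counted from the separated molecules, unless something else is named. What does it cost to bring the two molecules into this shape? The 23.3 kcal/mol of electronic energy to distort partner A, the 8.6 kcal/mol of electronic energy to distort partner B and the electronic interaction energy of -24.5 kcal/mol between them add up to the barrier of 7.4 kcal/mol in electronic energy above the separated molecules at B3LYP-D3(BJ)/def2-SVP in the gas phase. Over the whole step the calculation has a -23.8 kcal/mol reaction energy at ωB97M-V/def2-TZVP//B3LYP-D3(BJ)/def2-SVP in the gas phase, in electronic energy, between the separate, relaxed molecules of the two sides. For the height of the climb, the barrier in electronic energy above the separated molecules in the gas phase, always with the saddle point and the minima on both sides as optimised at B3LYP-D3(BJ)/def2-SVP, comes to 7.4 kcal/mol at B3LYP-D3(BJ)/def2-SVP, 5.6 kcal/mol at B3LYP-D3(BJ)/6-31G(d), 13.5 kcal/mol at M06-2X/6-311+G(d,p), 12.6 kcal/mol at PBE0-D3(BJ)/def2-TZVP and 15.0 kcal/mol at ωB97M-V/def2-TZVP. The blind forecast of 18.0 kcal/mol for the barrier in electronic energy above the separated molecules at ωB97M-V/def2-TZVP//B3LYP-D3(BJ)/def2-SVP in the gas phase proved 3.0 kcal/mol too high.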